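`N#Cc1ccc([N:6]2[CH2:9][C:2]2(C#N)C#N)cc1`

What goes along with the barrier when the group on N6 is varied in the opening of six related three-membered rings?

The answer starts from the atoms of the ring. N6, C2 and C9 form the three-membered ring in every member. C2 carries two cyano groups, C9 is a plain methylene carbon, and N6 carries the group that varies. The 4-cyanophenyl member shows the step that all six share: `N#Cc1ccc([N:6]2[CH2:9][C:2]2(C#N)C#N)cc1>>N#Cc1ccc([N+:6](=[CH2:9])[C-:2](C#N)C#N)cc1`. One bond breaks, C2-C9, and no new bond forms as drawn. N6-C9 rises to a double bond. N6 stays bound to both carbons, so the ring opens to a chain of three atoms with N6 in the middle. The drawn product has a positive formal charge on N6 and a negative formal charge on C2, the carbon that keeps the two cyano groups. C9 ends as a methylene end on N6.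

What differs from member to member sits on the phenyl ring bound to N6, and the reacting carbons C2 and C9 look alike in all six. As drawn, the members fall into three groups. The first group has one substituent at the para position of the phenyl ring, across from the carbon bound to N6: the 4-cyanophenyl member with a cyano group, the 4-fluorophenyl member with a fluorine and the 4-methoxyphenyl member with a methoxy group. The phenyl member, `N#C[C:2]1(C#N)[CH2:9][N:6]1c1ccccc1`, has no substituent on that ring and stands as a group of its own. The last group holds the members with several fluorines. The 3,5-difluorophenyl member has two, both at meta positions. The pentafluorophenyl member, `N#C[C:2]1(C#N)[CH2:9][N:6]1c1c(F)c(F)c(F)c(F)c1F`, has five, one on every ring carbon apart from the carbon bound to N6. Two of these five stand on the carbons next to that carbon, and no other member has a substituent in such a place.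

Three questions are open. What does the opened form cost in each member? How high is the barrier on the way there? Does a single line connect the two quantities across all six members?

Energies are given in electronic energy at ωB97M-V/def2-TZVP//B3LYP-D3(BJ)/def2-SVP in the gas phase, unless something else is named, and a barrier is counted from the reactant at its lowest located minimum. The cost of the opened form comes next. For these six ring openings, in rising order of the reaction energy in electronic energy between the separate, relaxed molecules of the two sides at ωB97M-V/def2-TZVP//B3LYP-D3(BJ)/def2-SVP in the gas phase: the 4-methoxyphenyl member, 5.1 kcal/mol; the 4-fluorophenyl member, 6.4 kcal/mol, and the phenyl member, 6.5 kcal/mol, about the same; the 3,5-difluorophenyl member, 8.7 kcal/mol, and the 4-cyanophenyl member, 8.8 kcal/mol, about the same; the pentafluorophenyl member, 10.8 kcal/mol.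

With these values in hand, the next question is whether the barrier moves along with them. Across the series the barrier in electronic energy above the reactant at its lowest located minimum at ωB97M-V/def2-TZVP//B3LYP-D3(BJ)/def2-SVP in the gas phase goes up as the reaction energy in electronic energy between the separate, relaxed molecules of the two sides at ωB97M-V/def2-TZVP//B3LYP-D3(BJ)/def2-SVP in the gas phase goes up. As a line, a line through the 6 members gives the barrier in electronic energy above the reactant at its lowest located minimum at ωB97M-V/def2-TZVP//B3LYP-D3(BJ)/def2-SVP in the gas phase a slope of 1.1 kcal/mol per kcal/mol against the reaction energy in electronic energy between the separate, relaxed molecules of the two sides at ωB97M-V/def2-TZVP//B3LYP-D3(BJ)/def2-SVP in the gas phase, with r squared 0.77 and a scatter of 1.1 kcal/mol.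

How good is that line for a member it has never met? The pentafluorophenyl member serves as the test: the other five members alone fix a new line, and that line is read at the reaction energy of the member left out. A line against the reaction energy in electronic energy between the separate, relaxed molecules of the two sides at ωB97M-V/def2-TZVP//B3LYP-D3(BJ)/def2-SVP in the gas phase that was fitted without the pentafluorophenyl member puts the barrier in electronic energy above the reactant at its lowest located minimum at ωB97M-V/def2-TZVP//B3LYP-D3(BJ)/def2-SVP in the gas phase of that member at 34.3 kcal/mol, which came out 4.2 kcal/mol too low.

Now the barriers themselves, with neighbours set side by side. Among the members with a single substituent or none, the pair with the fluorine and the methoxy group comes first: the barrier in electronic energy above the reactant at its lowest located minimum at ωB97M-V/def2-TZVP//B3LYP-D3(BJ)/def2-SVP in the gas phase for the 4-fluorophenyl member, 32.5 kcal/mol, and that for the 4-methoxyphenyl member, 31.7 kcal/mol, are about the same. The ring without a substituent then meets the ring with two meta fluorines: the barrier in electronic energy above the reactant at its lowest located minimum at ωB97M-V/def2-TZVP//B3LYP-D3(BJ)/def2-SVP in the gas phase for the phenyl member, 32.3 kcal/mol, and that for the 3,5-difluorophenyl member, 33.3 kcal/mol, are about the same. The ring that carries the cyano group has a barrier of 33.5 kcal/mol in electronic energy above the reactant at its lowest located minimum at ωB97M-V/def2-TZVP//B3LYP-D3(BJ)/def2-SVP in the gas phase for the 4-cyanophenyl member. Turning to the remaining member, the highest barrier in electronic energy above the reactant at its lowest located minimum at ωB97M-V/def2-TZVP//B3LYP-D3(BJ)/def2-SVP in the gas phase in the series is 38.5 kcal/mol, for the pentafluorophenyl member.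

The saddle point itself is the next thing to look at, and the bond to follow through it is the one that breaks. Bond orders are Wiberg bond orders in the IAO basis, at B3LYP-D3(BJ)/def2-SVP. How far has C2-C9 come at the transition state? The optimised structure of the 4-methoxyphenyl member has a C2-C9 distance of 1.99 Å at the transition state of the 4-methoxyphenyl member, and C2-C9 has made 57% of its change in bond order. The optimised structure of the pentafluorophenyl member has a C2-C9 distance of 2.04 Å at the transition state of the pentafluorophenyl member, and C2-C9 has made 62% of its change in bond order. In the calculation, the transition state of the 4-methoxyphenyl member is central, and the transition state of the pentafluorophenyl member is late.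

Does a lower reaction energy go with a lower barrier in each pair of members?

Among the six members, in every pair that differs in both, the lower barrier in electronic energy above the reactant at its lowest located minimum at ωB97M-V/def2-TZVP//B3LYP-D3(BJ)/def2-SVP in the gas phase goes with the lower reaction energy between the separate, relaxed molecules of the two sides.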